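`FC(F)(F)[C:3]#[N+:1][S-:7].c1csc([CH:5]=[O:8])c1>>FC(F)(F)[C:3]1=[N:1][S:7][C@@H:5](c2cccs2)[O:8]1`

`[CH:3]#[N+:1][S-:7].c1csc([CH:5]=[O:8])c1>>c1csc([C@H:5]2[S:7][N:1]=[CH:3][O:8]2)c1`

The pair shown is made of two reactions of a single class: from left to right as drawn, a 1,3-dipolar cycloaddition of a nitrile sulfide to a carbonyl group each time.

The single change between the two drawings is on C3: the trifluoromethyl member has a trifluoromethyl group there, and the hydrogen member has a hydrogen atom. On the left-hand side of each reaction I have two separate molecules. One is the nitrile sulfide, a three-atom chain of C3, N1 and S7, with a triple bond between C3 and N1, a positive charge on N1 and a negative charge on S7. The other is the aldehyde, whose carbonyl carbon C5 is double-bonded to O8 and carries a thiophene ring. On the right-hand side stands one neutral molecule with a five-membered ring running C3, N1, S7, C5, O8. In both members, C3-O8 forms and S7-C5 forms. C3-N1 is a double bond on the right-hand side, O8-C5 drops to a single bond, and the charges on N1 and S7 are gone. The changed group is attached directly to C3 on both sides, and C3 is an atom whose bonds change. On the left it stands at the carbon end of the chain; on the right it stands on the ring carbon between N1 and O8.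

One definition serves both members: right-hand side less left-hand side, taken between the separate, relaxed molecules of the two sides; neither kind of energy has structures of its own: structures and harmonic frequencies are those of B3LYP-D3(BJ)/def2-SVP; the level B3LYP-D3(BJ)/def2-SVP and the gas phase are common to the four reaction energies; two reaction energies within 1.0 kcal/mol of each other are too close to call; otherwise the more negative one is named as the lower; a molecule's zero-point-corrected energy takes in, beside the electronic energy, the energy that its harmonic vibrations keep at absolute zero.

The reaction energies in electronic energy are -32.8 kcal/mol (the trifluoromethyl member) and -29.9 kcal/mol (the hydrogen member); the two differ by 2.9 kcal/mol, with the trifluoromethyl member the lower.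

Taken in the zero-point-corrected energy, the reaction energy is -29.5 kcal/mol in the trifluoromethyl member's case and -25.5 kcal/mol in the hydrogen member's, so that the trifluoromethyl member lies 4.0 kcal/mol lower.

Subtracting the trifluoromethyl member's reaction energy from the hydrogen member's gives the energy of a formal exchange: the hydrogen member's reaction forwards, the trifluoromethyl member's backwards.

As the kind of energy changes, the trifluoromethyl member's reaction energy shifts by +3.3 kcal/mol, the hydrogen member's by +4.4 kcal/mol: the difference goes from +2.9 kcal/mol to +4.0 kcal/mol, a change of 1.1 kcal/mol.

For this class the count runs over 38 pairs, which draw on 36 reactions: 0.9 kcal/mol is the median size of a difference's change, 3.6 kcal/mol that of a reaction energy's shift; in eight pairs out of ten the change is 1.1 kcal/mol or less; 31 pairs can be ranked in electronic energy, and in the zero-point-corrected energy the ranking is unchanged in 23, reversed in none and lost, as too close, in 8; this pair was itself counted.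

On a further pair from this class, the difference in electronic energy is kept as the estimate in the zero-point-corrected energy, with 1.1 kcal/mol either way covering eight cases out of ten; of the 31 ranked pairs the ranking survives in 23; for a single reaction energy the median shift is 3.6 kcal/mol, two times the difference's 0.9 kcal/mol or more; the 1.1 kcal/mol reflects how the differences scatter, not how accurate the harmonic treatment is.

Carried over unchanged, this pair's difference would be off by 1.1 kcal/mol, within the 1.1 kcal/mol allowed; in electronic energy as in the zero-point-corrected energy, the lower reaction energy belongs to the trifluoromethyl member.

How often such an estimate holds was counted on some computed cases of the class; for further cases it may hold less often.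

On the same geometries the more reliable ωB97M-V/def2-TZVP gives electronic reaction energies of -42.4 kcal/mol for the trifluoromethyl member and -37.7 kcal/mol for the hydrogen member.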